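`Cl[c:4]1o[cH:2][cH:9][cH:6]1.CNC(=O)[CH:5]=[CH2:3]>>CNC(=O)[C@@H:5]1[C@@:4]2(Cl)O[C@H:2]([CH:9]=[CH:6]2)[CH2:3]1`

`Cl[c:4]1o[cH:2][cH:9][cH:6]1.COC(=O)[CH:5]=[CH2:3]>>COC(=O)[C@@H:5]1[C@@:4]2(Cl)O[C@H:2]([CH:9]=[CH:6]2)[CH2:3]1`

The two reactions shown share their class: either one, taken from left to right as drawn, is a Diels-Alder reaction.

The single change between the two: the group on C5 is methylcarbamoyl in the methylcarbamoyl member and methoxycarbonyl in the methoxycarbonyl member. Left-hand side, each member: two molecules. One is a furan ring with chlorine on C4, the ring carbon bonded to the ring oxygen and to C6. The other is an alkene with the double bond C5-C3, where C3 is the methylene end and C5 bears the group. Right-hand side, each member: one bicyclic molecule. C4-C5 forms and C2-C3 forms, which closes a six-membered carbon ring through C4, C5, C3, C2, C9 and C6, with the ring oxygen bridging C4 and C2. No bond breaks outright. C4-C6, C9-C2 and C5-C3 each drop to a single bond, and C6-C9 rises to a double bond. The group sits directly on an atom whose bonds change, on both sides: on the left on the alkene carbon C5, on the right on the ring carbon C5, bonded to the chlorine-bearing C4. The group joins C5 through its carbonyl carbon. The atom that differs, nitrogen or oxygen, each bearing a methyl, stands two bonds from C5.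

The reaction energies compared are electronic ones, for the gas phase; two reaction energies within 1.0 kcal/mol of each other are too close to call; otherwise the more negative one is named as the lower; the structures of reactants and products were optimised once, at B3LYP-D3(BJ)/def2-SVP, and both levels use them; a reaction energy is, for both members, the difference between the separate, relaxed molecules of the two sides, left-hand side subtracted from right-hand side.

The reaction energies at B3LYP-D3(BJ)/def2-SVP are -15.8 kcal/mol (the methylcarbamoyl member) and -12.7 kcal/mol (the methoxycarbonyl member), so that the methylcarbamoyl member lies 3.1 kcal/mol lower.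

The methylcarbamoyl member has a reaction energy of -10.0 kcal/mol at B3LYP-D3(BJ)/def2-TZVP, the methoxycarbonyl member one of -7.6 kcal/mol; the difference comes to 2.4 kcal/mol, and the lower value belongs to the methylcarbamoyl member.

On paper, the methoxycarbonyl member's reaction forwards and the methylcarbamoyl member's backwards add up to an exchange, whose energy is the methoxycarbonyl member's reaction energy less the methylcarbamoyl member's.

On going from B3LYP-D3(BJ)/def2-SVP to B3LYP-D3(BJ)/def2-TZVP the reaction energy of the methylcarbamoyl member shifts by +5.8 kcal/mol, the one of the methoxycarbonyl member by +5.1 kcal/mol; the difference between the two changes by 0.7 kcal/mol, from +3.1 kcal/mol to +2.4 kcal/mol.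

The count for this class covers 3,580 pairs built from 3,825 reactions: by size, reaction energies shift by 7.7 kcal/mol in the median and differences change by 0.4 kcal/mol; eight in ten differences change by no more than 0.9 kcal/mol; a lower member can be named at B3LYP-D3(BJ)/def2-SVP in 2,304 pairs: at B3LYP-D3(BJ)/def2-TZVP the same member is lower in 2,049, the other in 27, and the call is too close in 228; that count includes this pair.

In the case of one more pair from this class, the difference at B3LYP-D3(BJ)/def2-SVP serves as the estimate at B3LYP-D3(BJ)/def2-TZVP, to within 0.9 kcal/mol eight times out of ten; of the 2,304 ranked pairs the ranking survives in 2,049; the 0.4 kcal/mol of a difference compares with 7.7 kcal/mol for a reaction energy on its own: at least double; agreement between the two settings is counted; the accuracy of either level is a separate matter.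

Held against that rule, this pair's difference changes by 0.7 kcal/mol, within the rule's 0.9 kcal/mol; the ranking is the same both times: the methylcarbamoyl member lies lower at B3LYP-D3(BJ)/def2-SVP and at B3LYP-D3(BJ)/def2-TZVP.

How often such an estimate holds was counted on some computed cases of the class; for further cases it may hold less often.

B3LYP-D3(BJ)/def2-TZVP puts the reaction energies too high: on the same geometries ωB97M-V/def2-TZVP gives -19.3 kcal/mol for the methylcarbamoyl member and -17.0 kcal/mol for the methoxycarbonyl member.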